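`CCO[C:6]1=[CH:2][C@@H:3](c2ccccc2)[S:9](=O)(=O)[CH2:4]1>>CCO[C:6](/[CH:2]=[CH:3]\c1ccccc1)=[CH2:4].O=[S:9]=O`

`O=C(C(F)(F)F)[C:6]1=[CH:2][C@H:3](c2ccccc2)[S:9](=O)(=O)[CH2:4]1>>O=C(C(F)(F)F)[C:6](/[CH:2]=[CH:3]\c1ccccc1)=[CH2:4].O=[S:9]=O`

Each of the two reactions drawn here, read from left to right, is a cheletropic loss of sulfur dioxide from a 3-sulfolene to a diene.

Both reactions share one ring and one set of bond changes. In the ethoxy member and in the trifluoroacetyl member alike, the reactant is a five-membered ring of four carbon atoms and one sulfur atom: C6, C2, C3, S9 and C4, in that sequence around the ring. S9 carries two doubly bonded oxygen atoms and stands between C3 and C4. The ring's carbon-carbon double bond joins C2 and C6. C3 carries a phenyl group and one hydrogen, C2 carries one hydrogen, and C4 is a methylene carbon. Two bonds break, C3-S9 and C4-S9, and no new bond forms between atoms that were apart. C3-C2 rises to a double bond, C6-C4 rises to a double bond, and C2-C6 drops to a single bond. The one group that is changed stands on C6: an ethoxy group, bonded through its oxygen atom, in the ethoxy member, and a trifluoroacetyl group, bonded through its carbonyl carbon, in the trifluoroacetyl member. Neither breaking bond ends at C6, which is the direct neighbour of C4, an atom that gives up its bond to S9. C2 lies between C6 and C3. Each reaction gives sulfur dioxide, made up of S9 and its two oxygen atoms, and an open-chain diene with the atoms C4, C6, C2 and C3 in a row. In the diene, C4 is a terminal methylene carbon, C6 bears the changed group, and C3 bears the phenyl group, cis to C6 across the C3-C2 double bond.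

Gaps of 1.0 kcal/mol or less are left uncalled; the zero of both barriers is the reactant at its lowest located minimum; each structure is the one optimised at B3LYP-D3(BJ)/def2-SVP, whatever the level of its energy; all barriers here are electronic energies in the gas phase. The ethoxy member's barrier stands at 18.3 kcal/mol and the trifluoroacetyl member's at 19.9 kcal/mol at B3LYP-D3(BJ)/def2-SVP: the ethoxy member has the lower one, by 1.6 kcal/mol. At B3LYP-D3(BJ)/def2-TZVP the calculation gives 24.6 kcal/mol for the ethoxy member and 25.4 kcal/mol for the trifluoroacetyl member; with 0.8 kcal/mol between the two, the barriers are too close to call. The change from B3LYP-D3(BJ)/def2-SVP to B3LYP-D3(BJ)/def2-TZVP moves the ethoxy member's barrier by +6.3 kcal/mol and the trifluoroacetyl member's by +5.5 kcal/mol; with its sign, as the trifluoroacetyl member's barrier less the ethoxy member's, the gap reads +1.6 kcal/mol and then +0.8 kcal/mol: a move of 0.8 kcal/mol. For the 397 pairs counted in this class, which 293 reactions make up, the same change of level moves a barrier by 5.1 kcal/mol in the median and a pair's gap by 0.5 kcal/mol, sizes without sign; eight of ten gaps move by 1.2 kcal/mol or less; where the gap is called at B3LYP-D3(BJ)/def2-SVP, in 225 pairs, the order holds at B3LYP-D3(BJ)/def2-TZVP in 183, turns in none and is too close to call in 42; the count holds this pair too. For a further pair of this class, the gap at B3LYP-D3(BJ)/def2-SVP stands for the gap at B3LYP-D3(BJ)/def2-TZVP, give or take 1.2 kcal/mol in eight cases of ten; a barrier by itself moves by 5.1 kcal/mol in the median, at least twice as far as a gap (0.5 kcal/mol); these numbers are on the change of level alone, not on how true either level is. Worked on this pair: a move of 0.8 kcal/mol, within the 1.2 kcal/mol that eight of ten keep; the pair's order, called at B3LYP-D3(BJ)/def2-SVP, comes too close to call at B3LYP-D3(BJ)/def2-TZVP.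

How often such an estimate holds was counted on some computed cases of the class; for further cases it may hold less often.

B3LYP-D3(BJ)/def2-TZVP puts the barriers too low: on the same geometries ωB97M-V/def2-TZVP gives 34.9 kcal/mol for the ethoxy member and 35.4 kcal/mol for the trifluoroacetyl member.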